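In the reaction as drawn, `Br[C:9]#[N+:3][O-:7].FC(F)(F)Oc1ccc([C:1]#[N:8])cc1>>FC(F)(F)Oc1ccc(-[c:1]2[o:7][n:3][c:9](Br)[n:8]2)cc1`, a bromine atom sits on C9 and a benzene ring sits on C1. As drawn, from left to right, this step is a 1,3-dipolar cycloaddition of a nitrile oxide to a nitrile.

One molecule, `[O-:7][N+:3]#[C:9]Br`, is an unbranched chain of four heavy atoms: bromine, C9, N3 and O7. The bromine is the only substituent on C9, which is joined to N3 by a triple bond. N3 bears a formal positive charge. O7 is the end of the chain, bears a formal negative charge and is bonded to N3 alone. The other molecule, `[N:8]#[C:1]c1ccc(OC(F)(F)F)cc1`, carries a cyano group, in which C1 and N8 are joined by a triple bond. C1 is attached to a carbon of the benzene ring, and N8 is the end of the group, with no other substituent. Para to the cyano group stands a trifluoromethoxy group, joined to the ring through its oxygen. No hydrogen atom stands on any of the five reacting atoms.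

Two bonds form. C9-N8 joins the carbon end of the chain to the nitrogen of the cyano group, and O7-C1 joins the oxygen end of the chain to the cyano carbon. N3-O7 is drawn single on both sides of the arrow. C9-N3 is a triple bond on the left and, in a Kekulé drawing of the product, a double bond on the right, and N8-C1 is drawn likewise. No atom leaves. New in the product, `FC(F)(F)Oc1ccc(-[c:1]2[n:8][c:9](Br)[n:3][o:7]2)cc1`, is a neutral five-membered ring of C1, O7, N3, C9 and N8, with the bromine on C9 and the substituted benzene ring on C1.

On geometries from B3LYP-D3(BJ)/def2-SVP throughout: electronic energies in the gas phase, with barriers from the separated molecules. Between B3LYP-D3(BJ)/def2-SVP and B3LYP-D3(BJ)/def2-TZVP this step's barrier moves by +2.0 kcal/mol: from 8.5 kcal/mol to 10.5 kcal/mol. The class's own record, 56 steps computed alike: a median move of +2.6 kcal/mol, eight of ten from +1.9 kcal/mol to +3.4 kcal/mol: this step lies inside that span. What to allow for on a next step of this class computed alike: 0.8 kcal/mol around the barrier at B3LYP-D3(BJ)/def2-SVP with the class's median added, as in eight of ten or more of these steps. On this step itself 8.5 kcal/mol with the median added gives 11.1 kcal/mol, 0.6 kcal/mol from the 10.5 kcal/mol at B3LYP-D3(BJ)/def2-TZVP: within that allowance; with nothing added the two barriers lie 2.0 kcal/mol apart; this step is itself among the 56 steps counted.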